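`CCC/[N:6]=[C:4](\C)[N:9]=[N+:7]=[N-:1]`

One bond has to be made and none has to be broken outright: N6-N1 forms, joining the imine nitrogen N6 to the terminal nitrogen N1 of an azide group, and in the same step, with the product ring written in localised bonds, N6-C4 and N9-N7 each drop to a single bond and C4-N9 rises to a double bond. The labelled change is `CCC/[N:6]=[C:4](\C)[N:9]=[N+:7]=[N-:1]>>CCC[n:6]1[c:4](C)[n:9][n:7][n:1]1`. The reactant, `CCC/[N:6]=[C:4](\C)[N:9]=[N+:7]=[N-:1]`, holds no ring. Its central carbon, C4, carries three substituents: a methyl group, the doubly bonded nitrogen N6, and the azide group, attached through N9. N6 bears a propyl group, bonded through its methylene end, and has no other substituent. As drawn, the propyl group on N6 and the methyl group on C4 stand cis across the carbon-nitrogen double bond, which places the azide group trans to the propyl group. The azide unit is a chain of three nitrogen atoms, N9, N7 and N1, drawn with two double bonds, a formal positive charge on the central atom N7 and a formal negative charge on the terminal atom N1. The product, `CCC[n:6]1[n:1][n:7][n:9][c:4]1C`, is a tetrazole: a five-membered ring of four nitrogen atoms and one carbon atom, drawn with no formal charges. Going round the ring, the atoms stand in the sequence N6, C4, N9, N7, N1, and N1 closes back onto N6. The propyl group stays on N6, now a ring nitrogen, and the methyl group stays on C4, the single ring carbon, so the two groups sit on neighbouring ring atoms. N9, N7 and N1 carry no substituent in the product. No atom enters or leaves, and reactant and product are isomers. For this reaction's class there is a card, counted over 31 reactions that we computed ourselves; as drawn, each is an azide-tetrazole ring closure, and each has a path that joins its two ends; all of them start from an acetimidoyl azide. A barrier counts from the minimum at the reactant end of the path; all energies are electronic, at ωB97M-V/def2-TZVP//B3LYP-D3(BJ)/def2-SVP in the gas phase. The card's median barrier is 15.1 kcal/mol, and eight of ten of its barriers lie between 13.7 kcal/mol and 15.7 kcal/mol. As an estimate for a member left out, the median of the others has a mean absolute error of 0.8 kcal/mol; for 97% of the members it lies within two kcal/mol. The card's estimate for this reaction, made without it, comes to 15.1 kcal/mol. The calculation gives a barrier of 13.7 kcal/mol. This barrier lies at the lower edge of the span in which eight of ten of the card's barriers lie. The estimate missed by 1.4 kcal/mol, too high; that is larger than the card's mean error of 0.8 kcal/mol. At the saddle point, for N6-N1 eight of ten of the card's reactions have 2.13 Å to 2.19 Å, the card estimates 2.16 Å, and the calculation gives 2.19 Å. By how far its bonds have changed, this is an early transition state.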